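The structure is `c1(ccccc1)-c1[n:3][c:2]([c:6]([CH2:1]N)c(N)n1)-[c:9]1[cH:4]ccc[c:5]1[O:7]C`. Begin at the methyl end of the methoxy group: O7 sits on C5 of a benzene ring. Round that ring, past three carbons bearing hydrogen, lies C4 with its H4, and then C9, which stands between C4 and C5. From C9 the bond C9-C2 reaches a pyrimidine ring. C2 has N3 on one side and C6 on the other. Beyond N3 a ring carbon carries a phenyl group, a second ring nitrogen follows, then a carbon with an amino group, and then C6, which carries an aminomethyl group with H1 on its methylene carbon. Behind both energies and geometries stands OrbMol v2 (a neural network potential). The moving part is C9-C2, the single link between the benzene ring and the pyrimidine ring. No bond forms or breaks: this is the passage of two linked aromatic rings through a common plane. Around C9-C2, C6 bears a methylene carbon, N3 is bare, C5 bears a methoxy group and C4 bears a hydrogen. Going through the plane brings C5 past N3 and C4 past C6.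

The drawing leaves these questions open. How far from the plane do the rings stand at each point? Which contacts are the tightest on each edge at the saddle point? Does the C9-C2 bond respond, and does the angle at C2 open? What does the passage cost, and do the two minima lie level?

Take the shape first. The twist about C9-C2 reads 12° in the transition state, against about 55° at the start and about 80° at the end. The torsion angle C5-C9-C2-C6 measures 165° in the transition state. On the edge where C5 faces N3, the closest contact at the transition state is O7···N3 at 2.54 Å. On the edge where C4 faces C6, the closest contact at the transition state is H4···H1 at 1.72 Å. C9-C2 runs from 1.49 Å through 1.50 Å at the saddle to 1.49 Å. The angle C9-C2-N3 reads 115° at the saddle, against 115° at the start and 116° at the end. The potential stands in for ωB97M-V with def2-TZVPD.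

The energies come next. The scale is gas-phase electronic energy, from the starting form, save where noted. The path passes a saddle point 17.1 kcal/mol above the start in electronic energy and has a free energy barrier of 18.0 kcal/mol at 298 K (low modes after Grimme). The path started from one starting conformer. The second minimum sits 2.1 kcal/mol above the first in electronic energy. The end form faces a return barrier of 15.0 kcal/mol in electronic energy. In free energy at 298 K, end minus start is 1.1 kcal/mol. Only this passage was computed, not the one that brings C5 past C6.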